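The case under discussion is drawn as `FC(F)[CH2:4][OH:9].CC(=O)OCC/[CH:1]=[N:6]/C>>FC(F)[CH:4]=[O:9].CC(=O)OCC[CH2:1][NH:6]C`. On the left, C4 carries the hydroxyl group, with O9 and H9, and it also carries H4 and a difluoromethyl group. C1 is the imine carbon: it is double-bonded to N6, which bears a methyl group, and a chain of two methylene units links C1 to the oxygen of the ester group. The drawing asks for four changes to bonds with hydrogen: H4-C1 forms, H9-N6 forms, H4-C4 breaks and O9-H9 breaks. On the right, C4-O9 rises to a double bond and C1-N6 drops to a single bond.

The step drawn here, read from left to right, is an uncatalysed transfer of two hydrogens from an alcohol to an imine.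

The saddle point and the minima on both sides were optimised at B3LYP-D3(BJ)/def2-SVP, and each further level in this discussion is a single point on those geometries. The scope is narrow: one saddle point, with no ranking of the levels. How high is the barrier at the geometry's own level? What does going to each further level do to it? And what do the levels give for the energy between the two sides?

The setting, unless another is named: electronic energy, B3LYP-D3(BJ)/def2-SVP, the gas phase, with a barrier measured from the separated molecules.

Three further levels remain, and the shifts come before the barriers. The first level brings in a new functional and a new basis set: with B3LYP-D3(BJ)/def2-SVP as the reference, M06-2X/6-31G(d)//B3LYP-D3(BJ)/def2-SVP gives a barrier, counted from the separated molecules, that is 8.9 kcal/mol higher, in electronic energy in the gas phase. For that functional on a second basis set, with B3LYP-D3(BJ)/def2-SVP as the reference, M06-2X/6-311+G(d,p)//B3LYP-D3(BJ)/def2-SVP gives a barrier, counted from the separated molecules, that is 11.5 kcal/mol higher, in electronic energy in the gas phase. The third level keeps the second basis set and changes the functional: with B3LYP-D3(BJ)/def2-SVP as the reference, ωB97X-D/6-311+G(d,p)//B3LYP-D3(BJ)/def2-SVP gives a barrier, counted from the separated molecules, that is 8.6 kcal/mol higher, in electronic energy in the gas phase.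

Now the barriers themselves. The calculation on the optimised structures yields a barrier that comes to 16.7 kcal/mol above the separated molecules, in electronic energy at B3LYP-D3(BJ)/def2-SVP in the gas phase. The first single point gives a barrier that comes to 25.6 kcal/mol above the separated molecules, in electronic energy at M06-2X/6-31G(d)//B3LYP-D3(BJ)/def2-SVP in the gas phase. The second single point comes out as a barrier that comes to 28.2 kcal/mol above the separated molecules, in electronic energy at M06-2X/6-311+G(d,p)//B3LYP-D3(BJ)/def2-SVP in the gas phase. For the third, the computed figure is a barrier that comes to 25.3 kcal/mol above the separated molecules, in electronic energy at ωB97X-D/6-311+G(d,p)//B3LYP-D3(BJ)/def2-SVP in the gas phase.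

The two sides of the step remain, read in the direction drawn. The geometry's own level yields a reaction energy of 1.5 kcal/mol between the separate, relaxed molecules of the two sides, in electronic energy at B3LYP-D3(BJ)/def2-SVP in the gas phase. The first single point gives a reaction energy of 2.5 kcal/mol between the separate, relaxed molecules of the two sides, in electronic energy at M06-2X/6-31G(d)//B3LYP-D3(BJ)/def2-SVP in the gas phase. The second comes out as a reaction energy of 5.1 kcal/mol between the separate, relaxed molecules of the two sides, in electronic energy at M06-2X/6-311+G(d,p)//B3LYP-D3(BJ)/def2-SVP in the gas phase. The third stands at a reaction energy of 2.2 kcal/mol between the separate, relaxed molecules of the two sides, in electronic energy at ωB97X-D/6-311+G(d,p)//B3LYP-D3(BJ)/def2-SVP in the gas phase.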